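I start with the drawing. Here it is: `Br[C:5]([CH:1]=[CH2:4])=[CH2:8].N#C[C:2](C#N)=[CH2:7]>>N#C[C:2]1(C#N)[CH2:8][C:5](Br)=[CH:1][CH2:4][CH2:7]1`. C5 carries the bromine and sits between C1 and C8. C2 carries two cyano groups. C7 is a plain methylene end, and C4 and C8 are methylene ends too.

Now the bonds. Two bonds form, C4-C7 and C8-C2. C4-C1 drops to a single bond. C5-C8 drops to a single bond. C7-C2 drops to a single bond. C1-C5 rises to a double bond. I walk round the new ring through C2, C8, C5, C1, C4 and C7, so the product holds a six-membered ring. The bromine stays on C5 and both cyano groups stay on C2.

As drawn, from left to right, this step is a Diels-Alder reaction.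

Now the expectation, before any number. The forecaster reasoned that the two cyano groups would make the alkene a powerful acceptor. It expected the bromine to leave the donor ability of the diene close to that of parent butadiene. That pairing should reduce the barrier relative to the parent cycloaddition. The forecaster judged that trading two pi bonds for two sigma bonds would release a great deal of energy. It expected the lost conjugation of the diene to offset part of that.

How high is the climb, then? I need a convention first. Here the level is ωB97M-V/def2-TZVP//B3LYP-D3(BJ)/def2-SVP in the gas phase, energies are told in electronic energy and a barrier is measured from the separated molecules, save where something else is named. I fix the plain number now: the calculation finds a barrier of 16.0 kcal/mol in electronic energy above the separated molecules at ωB97M-V/def2-TZVP//B3LYP-D3(BJ)/def2-SVP in the gas phase. The blind forecast of 12.0 kcal/mol for the barrier in electronic energy above the separated molecules at ωB97M-V/def2-TZVP//B3LYP-D3(BJ)/def2-SVP in the gas phase came out 4.0 kcal/mol too low.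

That is one number for this saddle point, and I have others to place. Zero-point energy is the vibrational energy a molecule keeps even in its lowest state. With that term in, I get a barrier of 17.5 kcal/mol in electronic energy with zero-point energy above the separated molecules at ωB97M-V/def2-TZVP//B3LYP-D3(BJ)/def2-SVP in the gas phase. Enthalpy comes next, and I write down a barrier of 17.0 kcal/mol in enthalpy above the separated molecules at ωB97M-V/def2-TZVP//B3LYP-D3(BJ)/def2-SVP in the gas phase. Free energy is my next stop, with a barrier of 30.0 kcal/mol in free energy (harmonic, 1 atm) above the separated molecules at ωB97M-V/def2-TZVP//B3LYP-D3(BJ)/def2-SVP in the gas phase. The low modes get a separate treatment, and I note a barrier of 30.8 kcal/mol in free energy (low modes after Grimme, 1 atm) above the separated molecules at ωB97M-V/def2-TZVP//B3LYP-D3(BJ)/def2-SVP in the gas phase. The standard state is my final switch. It brings a barrier of 28.1 kcal/mol in free energy (harmonic, 1 M) above the separated molecules at ωB97M-V/def2-TZVP//B3LYP-D3(BJ)/def2-SVP in the gas phase. Its partner is a barrier of 28.9 kcal/mol in free energy (low modes after Grimme, 1 M) above the separated molecules at ωB97M-V/def2-TZVP//B3LYP-D3(BJ)/def2-SVP in the gas phase.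

Now I keep the geometries and change the level. With the saddle point and the minima on both sides kept as optimised at B3LYP-D3(BJ)/def2-SVP, the barrier in electronic energy above the separated molecules in the gas phase comes to 9.0 kcal/mol at B3LYP-D3(BJ)/def2-SVP, 8.0 kcal/mol at B3LYP-D3(BJ)/6-31G(d), 12.1 kcal/mol at M06-2X/6-31G(d) and 16.0 kcal/mol at ωB97M-V/def2-TZVP. Going from B3LYP-D3(BJ)/def2-SVP to M06-2X/6-31G(d)//B3LYP-D3(BJ)/def2-SVP, in electronic energy in the gas phase, raises the barrier, counted from the separated molecules, by 3.1 kcal/mol.

Where does the step lead? The path has a reaction energy of -33.1 kcal/mol in electronic energy between the minima at the two ends of the path at B3LYP-D3(BJ)/def2-SVP in the gas phase. The step delivers a reaction energy of -37.0 kcal/mol in electronic energy between the minima at the two ends of the path at ωB97M-V/def2-TZVP//B3LYP-D3(BJ)/def2-SVP in the gas phase. The two sides show a reaction energy of -47.6 kcal/mol in electronic energy between the separate, relaxed molecules of the two sides at ωB97M-V/def2-TZVP//B3LYP-D3(BJ)/def2-SVP in the gas phase. The blind forecast of -40.0 kcal/mol for the reaction energy in electronic energy between the separate, relaxed molecules of the two sides at ωB97M-V/def2-TZVP//B3LYP-D3(BJ)/def2-SVP in the gas phase came out 7.6 kcal/mol too high.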